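What could the forecaster see, and what could it not? It could see the structures, the bonds that change, the level and the medium; it could see no number of the calculation. Any check has to start from the same place, the reaction as drawn: `C1CC1[N+:5](=[CH2:3])[O-:1].O=C[CH:9]=[CH2:8]>>O=C[C@@H:9]1[O:1][N:5](C2CC2)[CH2:3][CH2:8]1`.

The step drawn here, read from left to right, is a 1,3-dipolar cycloaddition of a nitrone to an alkene.

Partner A is `[CH2:3]=[N+:5]([O-:1])C1CC1`, which bears O1, C3 and N5, and partner B is `[CH2:8]=[CH:9]C=O`, which bears C8 and C9.

What can be read off the drawing? In partner A, C3 is a methylene end with a double bond to N5, and N5 bears a formal positive charge, a cyclopropyl group and O1, which bears a formal negative charge. In partner B, C8 is the methylene end of the alkene, and C9 carries the formyl group. Two bonds form, C3-C8 and O1-C9, and a ring of five atoms closes: O1, N5, C3, C8 and C9. The C3-N5 double bond drops to a single bond, and so does the C8-C9 double bond. The drawing says nothing about how much of this has happened at the top of the path, or what the climb costs.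

What would somebody make of that with structures alone? The forecaster reasoned that the ring would form in one concerted event and that the step would be strongly exothermic. It concluded that the transition state should lie early. Both forming bonds should then still be long, and the forecaster guessed a length for each of them. The forecaster argued that two molecules combining into one would cost a great deal of entropy, and it expected a free-energy barrier well above the electronic one.

Each of these claims needs its own number. The transition state in question is the endo one, with the formyl group s-cis to the C8-C9 double bond.

How long is the carbon-carbon contact there? The path ends with a C3-C8 distance of 1.55 Å at the product end of the path, and the transition state shows a C3-C8 distance of 2.03 Å at the transition state. The forecast of 2.15 Å for C3-C8 is 0.12 Å longer than the calculated value and counts as a hit.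

And the carbon-oxygen contact? The path ends with an O1-C9 distance of 1.43 Å at the product end of the path, and the transition state shows an O1-C9 distance of 2.35 Å at the transition state. The forecast of 2.35 Å for O1-C9 is exactly the calculated value and counts as a hit.

A distance alone leaves open how much bond stands at that distance, and that has to be known next. By bond order is meant the Wiberg bond order in the IAO basis, by charge the IAO charge, at B3LYP-D3(BJ)/def2-SVP. The saddle point has C3-C8 with a bond order of 0.48 at the transition state and O1-C9 with a bond order of 0.22. Around the forming ring the same structure has C3-N5 with a bond order of 1.31, C8-C9 with a bond order of 1.46 and N5-O1 with a bond order of 1.30.

How far has each new bond come on its way? C3-C8 has made 48% of its change in bond order, and O1-C9 has made 23% of its change in bond order. On average the two forming bonds stand at 35% of their change in bond order. The blind forecast that the transition state would be early holds: the transition state is early.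

Has charge moved between the molecules by then? Partner A has given up 0.13 e of charge at the transition state, and partner B has taken up 0.13 e of charge at the transition state. Atom by atom, O1 shows a charge of -0.51 e on O1 at the reactant end of the path and a charge of -0.40 e on O1 at the transition state. C3 shows a charge of -0.23 e on C3 at the reactant end of the path and a charge of -0.19 e on C3 at the transition state.

That leaves the question of cost, and a cost means nothing until its reference is named: unless something else is named, barriers are counted from the separated molecules and given in free energy (low modes after Grimme, 1 atm), in the gas phase, at ωB97M-V/def2-TZVP//B3LYP-D3(BJ)/def2-SVP. What does bending the two molecules into their transition-state shapes take? The electronic distortion energy of partner B at B3LYP-D3(BJ)/def2-SVP in the gas phase, 8.7 kcal/mol, is smaller than that of partner A, 16.0 kcal/mol. What do they get back from each other? The calculation has an electronic interaction energy of -21.2 kcal/mol between the two distorted partners at the transition state at B3LYP-D3(BJ)/def2-SVP in the gas phase.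

What separates the two ends of the step? Between them stands a -16.1 kcal/mol reaction energy at ωB97M-V/def2-TZVP//B3LYP-D3(BJ)/def2-SVP in the gas phase, in free energy (low modes after Grimme, 1 atm), between the separate, relaxed molecules of the two sides.

And how high is the pass itself? The electronic figure comes to a 3.4 kcal/mol barrier at B3LYP-D3(BJ)/def2-SVP in the gas phase, in electronic energy, above the separated molecules. Next comes a 25.0 kcal/mol barrier at ωB97M-V/def2-TZVP//B3LYP-D3(BJ)/def2-SVP in the gas phase, in free energy (low modes after Grimme, 1 atm), above the separated molecules. The blind forecast of 24.0 kcal/mol for the barrier in free energy (low modes after Grimme, 1 atm) above the separated molecules at ωB97M-V/def2-TZVP//B3LYP-D3(BJ)/def2-SVP in the gas phase lies 1.0 kcal/mol under the calculated value and counts as a hit.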